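In `O=c1o[cH:2][cH:6][cH:1][cH:8]1.CC[C:4](C(=O)OC)=[CH2:7]>>CC[C@@:4]1(C(=O)OC)[C@H:8]2C(=O)O[C@H:2]([CH:6]=[CH:1]2)[CH2:7]1` the bonds to be made are C8-C4 and C2-C7, and every atom pair bonded in the reactants stays bonded.

As drawn, from left to right, this step is a Diels-Alder reaction of a 2-pyrone with an alkene.

Now the partners, one at a time. The pyrone is `O=c1o[cH:2][cH:6][cH:1][cH:8]1`: a six-membered ring of five carbons and one oxygen, with a carbonyl group on the ring carbon next to that oxygen. Walking round from the ring oxygen I meet C2, C6, C1, C8, then the carbonyl carbon, then the oxygen again. C2 is bonded to the ring oxygen, and C8 is bonded to the carbonyl carbon. C2, C6, C1 and C8 each bear one hydrogen and nothing else. Written out as a diene, the ring has its double bonds at C6-C2 and C8-C1, with C1-C6 single between them, and the diene ends are C2 and C8.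

The alkene is `CC[C:4](C(=O)OC)=[CH2:7]`. C7 is a plain methylene end with two hydrogens. C4 carries an ethyl group and a methyl ester group and has no hydrogen.

Pairing the ends as drawn: C8 goes onto C4, and C2 goes onto C7. The pyrone carbon next to the lactone carbonyl meets the alkene carbon with the ethyl and ester groups, and the pyrone carbon next to the ring oxygen meets the methylene end.

Then the rest of the bookkeeping: C4-C7 drops to a single bond, C6-C2 drops to a single bond, C8-C1 drops to a single bond, and C1-C6 rises to a double bond.

The product is `CC[C@@:4]1(C(=O)OC)[C@H:8]2C(=O)O[C@H:2]([CH:6]=[CH:1]2)[CH2:7]1`. C8 and C2 are its bridgeheads, each keeping one hydrogen, and three bridges run between them: C1 and C6 with their double bond, then C4 and C7, then the lactone unit of carbonyl carbon and ring oxygen. The lactone stays in the product whole. C4 ends up with four carbon neighbours: C8, C7, the first carbon of the ethyl group and the ester carbon. C7 is a ring methylene between C4 and C2. As drawn, the product has three stereocentres: C4, C8 and C2.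

Energies are electronic, at B3LYP-D3(BJ)/def2-SVP in the gas phase, counted from the complex of the two partners; how far a bond has come means the share made of its change in Wiberg bond order between the path's two ends.

The barrier comes to 20.2 kcal/mol, the reaction energy to -16.1 kcal/mol.

At the saddle point C8-C4 measures 2.52 Å (bond order 0.24) and C2-C7 measures 1.98 Å (bond order 0.50).

The 181 steps of its class, computed alike, have a median of 40% for how far the two forming bonds have come at the saddle point, and eight of ten lie between 37% and 43%; here it is 38% on the mean: this step lies at the lower edge of that span, within a point of its end.

These steps split at their median reaction energy, -14.4 kcal/mol: the more downhill half has its saddle points at a median of 40%, the other half at 41%: within a point of each other: in this class the two halves do not part; this step is of the more downhill half.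

Its class beside two others computed alike, in the order of their median reaction energies; each gives that median and the median of how far the bonds have come at the saddle points: a 1,3-dipolar cycloaddition of a nitrile oxide to an alkyne, 158 steps: -76.0 kcal/mol, 18%; this step's class, 181 steps: -14.4 kcal/mol, 40%; a 1,3-dipolar cycloaddition of nitrous oxide to an alkene, 79 steps: +0.9 kcal/mol, 42%.

Within 3 points of the median of this step's class: there lie eight of ten or more of its steps, and so much a next step of the class has to allow for. On the same geometries the more reliable ωB97M-V/def2-TZVP gives this step a reaction energy of -24.0 kcal/mol. At ωB97M-V/def2-TZVP the median reaction energy for this step's class would be about -21 kcal/mol in place of -14.4 kcal/mol. At ωB97M-V/def2-TZVP the median reaction energy for the 1,3-dipolar cycloaddition of nitrous oxide to an alkene would be about -5 kcal/mol in place of +0.9 kcal/mol, so over half of the steps counted for it are downhill, not uphill.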